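Look first at what sits on the reacting atoms. The methylsulfonyl member is drawn as `CC/[CH:1]=[N+:8](/C)[O-:9].CS(=O)(=O)[C:2](C)=[CH2:7]>>CC[C@@H:1]1[N:8](C)[O:9][C@:2](C)(S(C)(=O)=O)[CH2:7]1`. The nitrone carbon C1 carries an ethyl group and a hydrogen, N8 carries a methyl, and O9 is the oxygen with the negative charge. On the other partner, C7 is a bare methylene end, while C2 carries a methyl and the methylsulfonyl group. The acetyl member keeps all of this and puts an acetyl group on C2, which gives the partner `[CH2:7]=[C:2](C)C(C)=O`. In both reactions C1-C7 forms and O9-C2 forms, so a five-membered ring closes. C1-N8 drops to a single bond, and so does C7-C2. The one change sits directly on C2, the atom that receives O9.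

The forecaster reasoned that the acetyl carbonyl would pull down the empty orbital of the alkene by direct conjugation. It argued that the methylsulfonyl group would leave that orbital higher. It pictured the methylsulfonyl group as getting in the way of O9 on its approach to C2. It expected the acetyl member to have the lower barrier, and it guessed the size of the gap.

What follows is electronic energy at ωB97M-V/def2-TZVP on geometries from B3LYP-D3(BJ)/def2-SVP in the gas phase, with each barrier counted from the separated molecules, wherever nothing else is named. The blind forecast that the acetyl member would have the lower barrier does not hold: the barrier in electronic energy above the separated molecules at ωB97M-V/def2-TZVP//B3LYP-D3(BJ)/def2-SVP in the gas phase for the acetyl member, 11.9 kcal/mol, is higher than that for the methylsulfonyl member, 9.9 kcal/mol. As for the size of the gap, the blind forecast of 2.5 kcal/mol for the gap by which the acetyl member would lie below the other, both barriers taken in electronic energy above the separated molecules at ωB97M-V/def2-TZVP//B3LYP-D3(BJ)/def2-SVP in the gas phase, came out 4.5 kcal/mol too large. In the calculation, the barrier in electronic energy above the separated molecules at ωB97M-V/def2-TZVP//B3LYP-D3(BJ)/def2-SVP in the gas phase of the methylsulfonyl member lies 2.0 kcal/mol below that of the acetyl member. For comparison, the barrier in electronic energy above the separated molecules at B3LYP-D3(BJ)/def2-SVP in the gas phase for the methylsulfonyl member, 1.6 kcal/mol, is lower than that for the acetyl member, 4.9 kcal/mol.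

Now the transition states. Both are exo, the reference group being the one on C2, and the acetyl member's is s-cis. The varied group stands on C2. The bond to ask about next is O9-C2. In the optimised structures, O9-C2 at the transition state of the methylsulfonyl member, 2.16 Å, is shorter than that bond at the transition state of the acetyl member, 2.25 Å. C7, the neighbour of C2, is the alkene end of the other new bond. C1-C7 at the transition state of the acetyl member, 2.07 Å, is shorter than that bond at the transition state of the methylsulfonyl member, 2.12 Å.

How far has each bond come on its way? The bond orders are of Wiberg's kind, in the IAO basis, at B3LYP-D3(BJ)/def2-SVP. At the transition state of the acetyl member, C1-C7 is further along than O9-C2. The two members are about the same in the share of its change in bond order that C1-C7 has made and the share of its change in bond order that O9-C2 has made, all at the transition state, and the transition state is early in both members. Once the ring is closed, the reaction energy in electronic energy between the separate, relaxed molecules of the two sides at ωB97M-V/def2-TZVP//B3LYP-D3(BJ)/def2-SVP in the gas phase for the acetyl member, -35.6 kcal/mol, and that for the methylsulfonyl member, -35.2 kcal/mol, are about the same.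

Does the O9-C2 distance at the transition state go along with the barrier in this pair?

In this pair the lower barrier in electronic energy above the separated molecules at ωB97M-V/def2-TZVP//B3LYP-D3(BJ)/def2-SVP in the gas phase goes with the shorter O9-C2 distance at the transition state.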